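Both reactions start from the same partner, `[CH2:6]=[S+:2][O-:9]`, with its methylene carbon C6 and its oxygen O9 on either side of S2. The other partner is an alkyne, and the two alkynes differ in one group: `C[C:5]#[C:7]c1cccnc1` carries the 3-pyridyl group on C7, `C[C:5]#[C:7]C(F)(F)F` carries the trifluoromethyl group on that same atom, and both have the methyl group on C5. The varied group stands directly on a reacting atom: C6-C7 forms at the carbon that bears it, and O9-C5 forms at the carbon that bears the methyl group. The drawn product is a ring of five atoms.

The forecaster reasoned that the carbon end of the dipole would be the nucleophilic end. The forecaster argued that the barrier should then depend mainly on how well the alkyne would accept electron density. The trifluoromethyl group was expected to pull the alkyne orbitals down sharply. The forecaster judged that the 3-pyridyl group would withdraw only mildly. The forecaster expected the trifluoromethyl member to have the clearly lower barrier, and it reasoned that the withdrawing character of both groups would keep the gap moderate.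

Energies are given in electronic energy at ωB97M-V/def2-TZVP//B3LYP-D3(BJ)/def2-SVP in the gas phase, unless something else is named, and a barrier is counted from the complex of the two partners. Now the two barriers. The blind forecast that the trifluoromethyl member would have the lower barrier holds: the barrier in electronic energy above the complex of the two partners at ωB97M-V/def2-TZVP//B3LYP-D3(BJ)/def2-SVP in the gas phase for the trifluoromethyl member, 23.0 kcal/mol, is lower than that for the 3-pyridyl member, 28.0 kcal/mol. In the calculation, the barrier in electronic energy above the complex of the two partners at ωB97M-V/def2-TZVP//B3LYP-D3(BJ)/def2-SVP in the gas phase of the 3-pyridyl member lies 5.0 kcal/mol above that of the trifluoromethyl member. The blind forecast of 2.5 kcal/mol for the gap by which the trifluoromethyl member would lie below the other, both barriers taken in electronic energy above the complex of the two partners at ωB97M-V/def2-TZVP//B3LYP-D3(BJ)/def2-SVP in the gas phase, came out 2.5 kcal/mol too small. A second pair of barriers stands beside these. The 3-pyridyl member shows a barrier of 21.5 kcal/mol in electronic energy above the complex of the two partners at B3LYP-D3(BJ)/def2-SVP in the gas phase for the 3-pyridyl member. The trifluoromethyl member shows a barrier of 16.1 kcal/mol in electronic energy above the complex of the two partners at B3LYP-D3(BJ)/def2-SVP in the gas phase for the trifluoromethyl member.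

Each member has a transition state in which the reacting atoms form a ring of five atoms. The varied group sits on C7, and the inquiry opens at the new bond on that atom. C6-C7 at the transition state of the 3-pyridyl member, 2.21 Å, is longer than that bond at the transition state of the trifluoromethyl member, 2.17 Å. The methyl group sits on C5, the atom that O9 approaches in both members. O9-C5 at the transition state of the 3-pyridyl member, 2.16 Å, is shorter than that bond at the transition state of the trifluoromethyl member, 2.27 Å. Bond orders give a second view of the same two bonds. The bond orders are of Wiberg's kind, in the IAO basis, at B3LYP-D3(BJ)/def2-SVP. In those terms, the two members are about the same in the share of its change in bond order that C6-C7 has made and the share of its change in bond order that O9-C5 has made, all at the transition state. The transition state is early in both members.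

The path ends at the ring of the drawn products, which differ only in the group on C7. The reaction energy in electronic energy between the minima at the two ends of the path at ωB97M-V/def2-TZVP//B3LYP-D3(BJ)/def2-SVP in the gas phase for the trifluoromethyl member, -52.3 kcal/mol, is lower than that for the 3-pyridyl member, -45.9 kcal/mol.

How does the O9-C5 distance at the transition state go with the barrier in this pair?

In this pair the lower barrier in electronic energy above the complex of the two partners at ωB97M-V/def2-TZVP//B3LYP-D3(BJ)/def2-SVP in the gas phase goes with the longer O9-C5 distance at the transition state.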